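Look at this step with me before any number appears: `c1(ccc(cc1F)NC(c1cc2ccccc2n(-c2ccc(cc2)F)c1=O)=O)O[c:4]1c(Cl)c(N)n[cH:9][cH:7]1.[CH3:5]>>c1(F)ccc(cc1)-n1c2c(cc(C(=O)Nc3cc(F)c(O[C:4]4=C(C(=N[CH:9][C@H:7]4[CH3:5])N)Cl)cc3)c1=O)cccc2`. The forecaster pictured C7 turning tetrahedral and the unpaired electron spreading around the ring from C9.

In kind, the step is an addition of a small carbon radical to a carbon of a six-membered aromatic ring.

Now read the drawing for yourself. On the left, the six-membered ring holds one nitrogen, and that nitrogen is bonded to C9. C7 bears a hydrogen and sits between C9 and C4, while C4 carries the aryloxy group. The next ring carbon carries the chlorine, and its neighbour carries the amino group. On the right, one new bond has formed, C7-C5. As drawn, C9-C7 and C7-C4 are single bonds in the product, and C9 carries the unpaired electron.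

What should that cost you? The forecaster reasoned that the ring would lose its unbroken conjugation to gain a carbon-carbon sigma bond. The forecaster reasoned that this loss would be the main source of the barrier.

And the substituents? The forecaster expected them to pull in opposite directions. The ring nitrogen and the chlorine should make the ring a little more electron-poor and should suit a weakly nucleophilic methyl radical. The amino group and the aryloxy oxygen should donate electrons and should partly cancel that effect. The large substrate should also offer dispersion attraction to the methyl radical. The forecaster concluded that these small effects would leave the barrier close to that of benzene or slightly lower. The forecaster expected an early transition state with a long C7-C5 distance.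

Now for the calculation, and note the setting: gas-phase electronic energy, with barriers measured from the separate molecules. The origin of the energies and coordinates is OrbMol v2 (a neural network potential).

How high is the climb? The calculation shows a 9.2 kcal/mol barrier for this addition. The blind forecast of 8.0 kcal/mol for the barrier lay 1.2 kcal/mol too low. A single initial conformer underlies the barrier.

And the overall balance? The step comes out with a reaction energy of -15.8 kcal/mol between the separated, relaxed molecules of the two sides.

Turn now to the two ring bonds on either side of C7. The optimised structures give a C9-C7 separation of 1.38 Å at the path's reactant end, beside C7-C4 at 1.39 Å at the reactant end of the path. Next come a C9-C7 distance of 1.40 Å at the transition state and a C7-C4 distance of 1.41 Å at the transition state. Then you have C9-C7 measuring 1.50 Å at the path's product end and a C7-C4 distance of 1.49 Å at the product end of the path.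

That leaves the bond that forms. Here you see a C7-C5 distance of 1.54 Å at the path's product end, against a C7-C5 distance of 2.19 Å in the transition state. The guess of 2.27 Å for C7-C5 lay 0.08 Å too long. The potential approximates ωB97M-V with def2-TZVPD. A correction fitted to DFT on steps of this kind raised the energy of the separated reactants by four tenths of a kcal/mol.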